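The ring in which the bonds change has five atoms, and the labels in the reaction as drawn mark them: `O=[N+]([O-])c1cccc([C:9]#[N+:4][O-:2])c1.O=C[C:3](Cl)=[CH2:6]>>O=C[C@@:3]1(Cl)[C:9](c2cccc([N+](=O)[O-])c2)=[N:4][O:2][CH2:6]1`. C9, N4 and O2 come from `O=[N+]([O-])c1cccc([C:9]#[N+:4][O-:2])c1`; C3 and C6 come from `[CH2:6]=[C:3](Cl)C=O`. C9-C3 forms and O2-C6 forms. C3-C6 drops to a single bond, and C9-N4 drops from a triple to a double bond. C3 carries the chlorine and the aldehyde group on both sides of the arrow, and C9 carries the benzene ring with its nitro group.

As drawn, from left to right, this step is a 1,3-dipolar cycloaddition of a nitrile oxide to an alkene.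

So the thing to pin down in these notes: how high is the barrier of this one saddle point? Several numbers can answer that, all of them correct, all from the same structure. What comes out for each kind of energy? What do other levels give on the same geometries? And what do the continuum models do to it?

Baseline first: the level is ωB97M-V/def2-TZVP//B3LYP-D3(BJ)/def2-SVP in the gas phase, the energies are given in electronic energy and a barrier is counted from the separated molecules, unless something else is named. On that footing the step has an 11.3 kcal/mol barrier above the separated molecules, in electronic energy at ωB97M-V/def2-TZVP//B3LYP-D3(BJ)/def2-SVP in the gas phase.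

Now the kinds of energy, one at a time. Zero-point energy gives an 11.9 kcal/mol barrier above the separated molecules, in electronic energy with zero-point energy at ωB97M-V/def2-TZVP//B3LYP-D3(BJ)/def2-SVP in the gas phase. Enthalpy is the next kind, and the calculation places the step at an 11.6 kcal/mol barrier above the separated molecules, in enthalpy at ωB97M-V/def2-TZVP//B3LYP-D3(BJ)/def2-SVP in the gas phase. Free energy comes after that, and here the step has a 24.7 kcal/mol barrier above the separated molecules, in free energy (harmonic, 1 atm) at ωB97M-V/def2-TZVP//B3LYP-D3(BJ)/def2-SVP in the gas phase. The treatment of the low modes is the next thing to vary, giving a 25.8 kcal/mol barrier above the separated molecules, in free energy (low modes after Grimme, 1 atm) at ωB97M-V/def2-TZVP//B3LYP-D3(BJ)/def2-SVP in the gas phase.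

That leaves the standard state. The standard state is the reference that every species is assigned when its free energy is stated, and for a dissolved species that reference is a fixed concentration. Moved to that footing, the harmonic treatment gives a 22.8 kcal/mol barrier above the separated molecules, in free energy (harmonic, 1 M) at ωB97M-V/def2-TZVP//B3LYP-D3(BJ)/def2-SVP in the gas phase. The low-mode treatment there gives a 23.9 kcal/mol barrier above the separated molecules, in free energy (low modes after Grimme, 1 M) at ωB97M-V/def2-TZVP//B3LYP-D3(BJ)/def2-SVP in the gas phase.

Next, keep the geometries and swap the level. The barrier in electronic energy above the separated molecules in the gas phase, always with the saddle point and the minima on both sides as optimised at B3LYP-D3(BJ)/def2-SVP, comes to 7.8 kcal/mol at B3LYP-D3(BJ)/def2-SVP, 15.9 kcal/mol at B3LYP/6-31G(d), 12.4 kcal/mol at ωB97X-D/6-311+G(d,p), 11.9 kcal/mol at ωB97X-D/def2-SVP and 11.3 kcal/mol at ωB97M-V/def2-TZVP. Level by level, with B3LYP-D3(BJ)/def2-SVP as the reference, B3LYP/6-31G(d)//B3LYP-D3(BJ)/def2-SVP gives a barrier, counted from the separated molecules, that is 8.1 kcal/mol higher, in electronic energy in the gas phase. Next, with B3LYP-D3(BJ)/def2-SVP as the reference, ωB97X-D/6-311+G(d,p)//B3LYP-D3(BJ)/def2-SVP gives a barrier, counted from the separated molecules, that is 4.6 kcal/mol higher, in electronic energy in the gas phase. Then, with B3LYP-D3(BJ)/def2-SVP as the reference, ωB97X-D/def2-SVP//B3LYP-D3(BJ)/def2-SVP gives a barrier, counted from the separated molecules, that is 4.1 kcal/mol higher, in electronic energy in the gas phase.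

Last come the continuum models, in two pairs. In the first pair, at B3LYP-D3(BJ)/def2-SVP, in electronic energy, a conductor-like polarizable continuum model of acetonitrile in place of the gas phase raises the barrier, counted from the separated molecules, by 1.7 kcal/mol. Its partner is this: at B3LYP-D3(BJ)/def2-SVP, in electronic energy, the SMD (solvation model based on density) continuum model of acetonitrile in place of the gas phase raises the barrier, counted from the separated molecules, by 1.4 kcal/mol. In the second pair, at B3LYP-D3(BJ)/def2-SVP, in electronic energy, the SMD (solvation model based on density) continuum model of toluene in place of the gas phase raises the barrier, counted from the separated molecules, by 1.5 kcal/mol. The remaining model completes the set: at B3LYP-D3(BJ)/def2-SVP, in electronic energy, a conductor-like polarizable continuum model of toluene in place of the gas phase moves the barrier, counted from the separated molecules, by 0.8 kcal/mol: the two values count as about the same.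

Where does the step lead? The step has a -40.2 kcal/mol reaction energy between the minima at the two ends of the path, in electronic energy at ωB97M-V/def2-TZVP//B3LYP-D3(BJ)/def2-SVP in the gas phase. The same path has a -32.4 kcal/mol reaction energy between the minima at the two ends of the path, in electronic energy at B3LYP-D3(BJ)/def2-SVP in the gas phase.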